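`[CH2:1]([C@@H:5]1[CH2:6][CH2:2][CH2:8][N:4]([CH2:3]1)[CH:7]1CCCC1)n1c(=O)c2CN(Cc3c(cc(cc3)C)C)CCc2n(c1=O)Cc1c(cccc1F)F`

Everything that counts as connectivity stays the same on both sides of this step: each bond, each ring, and the handedness at C5. Here is the molecule: `[CH2:1]([C@@H:5]1[CH2:6][CH2:2][CH2:8][N:4]([CH2:3]1)[CH:7]1CCCC1)n1c(=O)c2CN(Cc3c(cc(cc3)C)C)CCc2n(c1=O)Cc1c(cccc1F)F`. No bond forms or breaks: this is a piperidine ring moving out of its chair. That ring runs C5-C3-N4-C8-C2-C6, with C6 bonded back to C5, and N4 is its only nitrogen. The energies and coordinates were produced by a neural network potential, OrbMol v2. Two groups hang on the ring. C5 carries C1, a methylene that leads to the nitrogen between the two carbonyls of a pyrimidinedione. That dione is fused to a tetrahydropyridine whose nitrogen holds a dimethylbenzyl group, and its other ring nitrogen holds a difluorobenzyl group. N4 carries C7, the ring carbon of a cyclopentyl group. C2, C3, C6 and C8 are plain methylenes with nothing attached.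

The drawing leaves the shape open, and that gives us some questions. Which way do C1 and C7 point at the start? Is that starting chair the better of the two? What form does the ring fold into, and how does its pucker go along the way? What happens at N4, a nitrogen with three carbons on it, as the ring moves? And what does the fold cost?

Take the start first. The chair is the one in which C1 on C5 is axial and C7 on N4 is equatorial. The path starts from this chair, which need not be the lower one. The two minima are a chair and a boat-like form. The total pucker of the ring is 0.58 Å in the chair, 0.58 Å in the transition structure and 0.75 Å in the boat-like form. Now look at N4, bonded to C3, C7 and C8. At the saddle point the angle sum at N4 comes to 343°; it is about 335° in the chair and about 340° in the boat-like form. The potential was fitted to ωB97M-V in def2-TZVPD. That leaves the cost of the fold. Counting starts at the first minimum, with gas-phase electronic energy. The ring climbs over a barrier of 10.4 kcal/mol. The barrier rests on a single starting conformer. The end lies 7.1 kcal/mol above the start. That leaves 3.3 kcal/mol for the reverse step. This is the first leg of a ring inversion; the way on to the other chair was not computed.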